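Let us start with what the forecaster could see, and what not. It had the drawn structures, the list of bonds that change, and the questions; it had none of the numbers. On the board we write the reactant, `C[CH2:6]/[C:3](N)=[N:5]\[NH:4]O`, and the two products, `C[CH3:6]` and `[NH2+]=[C-:3]/[N:5]=[N:4]/O`. We read the drawing slowly. C3 carries an amino group and the ethyl group, whose methylene carbon is C6. C3 is doubly bonded to N5, and N5 is joined to N4, which bears a hydroxyl group and the hydrogen H4. On the product side the ethyl group has left with H4 as ethane. The fragment that stays is drawn with a formal negative charge on C3 and a formal positive charge on the amino nitrogen. In terms of bonds, C6-C3 breaks, N4-H4 breaks, and C6-H4 forms.

Now the forecast. The forecaster pictured all of this in one cyclic event, with H4 travelling from N4 across to C6 while the ethyl group departs. It reasoned that the path for the hydrogen would be awkward and bent. The forecaster judged that the remaining fragment, with its divalent and charge-separated carbon, would be a costly thing to make. It argued that the amino group and the new bond to hydrogen in ethane could soften that cost only in part. From there the forecaster inferred that the transition state should lie late on the path. It expected C6-C3 to be strongly stretched there, and it expected C6-H4 to be largely made yet still longer than in ethane. For the barrier, the forecaster thought of gas-phase fragmentations that must cleave a carbon-carbon bond without help from the energy balance.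

We turn to the calculation, and we begin with geometry. The bond that departs is our opening question. In the optimised structures we find C6-C3 measuring 1.51 Å at the reactant end of the path and then C6-C3 measuring 2.25 Å at the transition state. On that stretched distance: the forecast of 2.20 Å for C6-C3 came out 0.05 Å too short, which counts as a hit. Next we ask where the hydrogen sits between its two partners. Its old bond gives N4-H4 measuring 1.02 Å at the reactant end of the path and N4-H4 measuring 1.28 Å at the transition state. Its new bond gives C6-H4 measuring 1.38 Å, to be set against C6-H4 measuring 1.10 Å at the product end of the path. The blind forecast of 1.40 Å for C6-H4 at the transition state came out 0.02 Å too long, which counts as a hit.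

Lengths alone do not tell us how much bonding is left, so we look at bond orders, and we fix our terms: by bond order is meant the Wiberg bond order in the IAO basis, by charge the IAO charge, at B3LYP-D3(BJ)/def2-SVP. At the saddle point we have a C6-C3 bond order of 0.34 at the transition state, an N4-H4 bond order of 0.47 and a C6-H4 bond order of 0.44. Put as progress, C6-C3 has covered 66% of the way to its product bond order, and N4-H4 has covered 48% of the way to its product bond order. For the new bond, C6-H4 has covered 46% of the way to its product bond order. The nitrogen-nitrogen link is worth a glance too, with an N4-N5 bond order of 1.28. For the three together, on average the three forming and breaking bonds stand at 53% of their change in bond order, and we also get a synchronicity of 0.88 at the transition state. As to the course of the path, the path runs in one stage. That brings us to where the saddle point stands between the two ends: the blind forecast that the transition state would be late does not hold: this is a central transition state.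

What does the departing carbon look like in charge? The calculation has C6 with a charge of -0.27 e at the reactant end of the path and C6 with a charge of -0.38 e at the transition state. For the carbon it leaves we read C3 with a charge of 0.25 e at the reactant end of the path and C3 with a charge of 0.12 e at the transition state.

Only the energies remain. Our convention for them: the level is ωB97M-V/def2-TZVP//B3LYP-D3(BJ)/def2-SVP in the gas phase and the energies are given in electronic energy, unless something else is named; a barrier is counted from the minimum at the reactant end of the path. The two ends of the path are separated by a reaction energy in electronic energy between the minima at the two ends of the path at ωB97M-V/def2-TZVP//B3LYP-D3(BJ)/def2-SVP in the gas phase that comes to 37.4 kcal/mol. For the climb itself we note a 71.5 kcal/mol barrier in electronic energy above the minimum at the reactant end of the path at B3LYP-D3(BJ)/def2-SVP in the gas phase. A second functional on the same geometries yields an 81.6 kcal/mol barrier in electronic energy above the minimum at the reactant end of the path at M06-2X/def2-TZVP//B3LYP-D3(BJ)/def2-SVP in the gas phase. Our reference value is an 81.1 kcal/mol barrier in electronic energy above the minimum at the reactant end of the path at ωB97M-V/def2-TZVP//B3LYP-D3(BJ)/def2-SVP in the gas phase. Against that number, the blind forecast of 56.0 kcal/mol for the barrier in electronic energy above the minimum at the reactant end of the path at ωB97M-V/def2-TZVP//B3LYP-D3(BJ)/def2-SVP in the gas phase came out 25.1 kcal/mol too low.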